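Bonds to make and break in `C[C:1]1(C)[C:9](=O)[CH:3]=[C:7]1OC(F)(F)F>>C[C:1](C)=[C:7](OC(F)(F)F)[CH:3]=[C:9]=O`: C9-C1 breaks, and no pair of atoms that stood apart gets joined. As drawn, from left to right, this step is an electrocyclic ring opening of a cyclobutenone to a vinylketene. Left side, `C[C:1]1(C)[C:9](=O)[CH:3]=[C:7]1OC(F)(F)F`: a four-membered carbon ring running C1, C9, C3, C7 and back to C1. C9 is the ring's carbonyl carbon, and C3-C7 is the ring's double bond. C1 carries two methyl groups, C3 one hydrogen, and C7 a trifluoromethoxy group, bound through its oxygen. Right side, `C[C:1](C)=[C:7]([CH:3]=[C:9]=O)OC(F)(F)F`: an open chain, running C1, C7, C3, C9 and out to the carbonyl oxygen. Along that chain the drawn bond orders differ from the left side. C7-C1 rises to a double bond. C3-C7 drops to a single bond. C9-C3 rises to a double bond. C9 ends up with two double bonds, one to C3 and one to oxygen, and has just those two partners, where it had three on the left. C1 has three partners on the right, its two methyl groups and C7, where it had four on the left. Reaction energies are differences between the reactant and the product, each at its lowest located minimum; only the level of the energy changes: the geometries are those of B3LYP-D3(BJ)/def2-SVP; electronic energies in the gas phase are used throughout. This step's reaction energy reads -1.2 kcal/mol at B3LYP-D3(BJ)/def2-SVP and -3.1 kcal/mol at B3LYP-D3(BJ)/def2-TZVP; the shift is -1.9 kcal/mol. Among the 919 steps counted for this class, shifts run from -2.9 kcal/mol to -0.7 kcal/mol in eight cases of ten, with a median of -1.8 kcal/mol; among those counted, this step lies inside that span. For a further step of this class, the class's rule gives its reaction energy at B3LYP-D3(BJ)/def2-TZVP as the one at B3LYP-D3(BJ)/def2-SVP less 1.8 kcal/mol, usually to within 1.1 kcal/mol, that span's farthest reach from its median; it is the shift's spread that the margin measures: how near either level comes to the true value is another matter. Applied to this step, the rule turns -1.2 kcal/mol into -3.0 kcal/mol (less 1.8 kcal/mol), against -3.1 kcal/mol at B3LYP-D3(BJ)/def2-TZVP, a gap of 0.1 kcal/mol, inside the margin.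

How often such an estimate holds was counted on some computed cases of the class; for further cases it may hold less often.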